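`O=C(N[C@@H]1CCN(Cc2ccccc2)C1)[CH2:5][N:4]1[CH2:1][CH2:8][CH2:6][C@H:2]([c:7]2ccccc2)[CH2:3]1`

The part that moves is the six-membered ring C1-C8-C6-C2-C3-N4 of this molecule: `O=C(N[C@@H]1CCN(Cc2ccccc2)C1)[CH2:5][N:4]1[CH2:1][CH2:8][CH2:6][C@H:2]([c:7]2ccccc2)[CH2:3]1`. You asked what this ring does and what the step costs. The motion is a piperidine ring leaving its chair. C5 is the methylene carbon leading to the amide, whose far end carries a pyrrolidine ring with a benzyl group, and C7 is the first carbon of the phenyl ring on C2. In the chair, C7 on C2 is equatorial and C5 on N4 is axial. The path starts from this chair, which need not be the lower one. Both energies and geometries come from OrbMol v2, which is a neural network potential.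

Working from the drawing and the motion alone, the forecaster took the saturated amine ring as cyclohexane-like, with a half-chair-type barrier leading to a twist form, and judged the path slightly cheaper for the nitrogen, as its lone pair removed some eclipsing and its bonds twisted easily. The forecaster then saw that the starting chair was not the best chair: the side arm through C5, axial on N4, suffered gauche contacts with the axial hydrogens on C2's side and on C8, and that strain raised the reference point. Leaving the chair let C5 swing outward to a pseudo-equatorial direction and shed much of the strain, which lowered both the barrier and the end point against a normal chair. The phenyl ring at C7 sat comfortably equatorial and was taken to stay pseudo-equatorial in a twist form, at a small penalty. The amide hydrogen could reach back towards N4 in a weak contact open to both forms, which the forecaster let mostly cancel, and the benzyl-bearing pyrrolidine was treated as a remote spectator. The forecast was a barrier a little below the normal value and an end point clearly lowered.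

Now the calculation. From the chair the ring goes over to a boat-like form. Geometry traces the path. In the chair the sum of the three bond angles at N4 is about 335°, at the top 337°, in the boat-like form about 340°. In the chair the ring's puckering amplitude is 0.56 Å, at the top 0.55 Å, in the boat-like form 0.73 Å.

Gas-phase electronic energy is meant, measured from the starting form, unless said otherwise. Climbing from the chair to the top takes a barrier of 10.5 kcal/mol in electronic energy. The path was traced from one starting conformer. On the barrier in electronic energy the forecaster offered 9.5 kcal/mol, which is 1.0 kcal/mol too low. The same climb has a barrier of 10.3 kcal/mol in free energy at 298 K, Grimme's treatment of low modes. The potential mimics ωB97M-V with def2-TZVPD. The second minimum sits 6.8 kcal/mol above the first in electronic energy. On end minus start in electronic energy the forecaster said 3.5 kcal/mol, which is 3.3 kcal/mol too low. In free energy at 298 K the end lies at 6.3 kcal/mol against the start. That end form faces a barrier of 3.7 kcal/mol in electronic energy for the way back. The step ends short of the opposite chair, which was not calculated.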